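Notes on this one, starting from what sits at the reacting atoms in the drawing: `C/[N+:4]([CH2-:6])=[CH:7]/[C:5](C)=[O:10].C[C:3]#[C:8]CC#N>>C[N:4]1[CH2:6][C:8](CC#N)=[C:3](C)[C@H:7]1[C:5](C)=[O:10]`. The step drawn here, read from left to right, is a 1,3-dipolar cycloaddition of an azomethine ylide to an alkyne.

In the ylide, N4 carries a methyl group and the formal positive charge, and it is bonded to both reacting carbons. C6 is a methylene end with the formal negative charge. C7 is the other end: it has one hydrogen, a double bond to N4, and an acetyl group attached through C5, the carbonyl carbon, with O10 as its oxygen. In the alkyne, C3 bears a methyl group and C8 a cyanomethyl group. Two bonds form: C7-C3 joins the acetyl-bearing carbon to the methyl-bearing one, and C6-C8 joins the methylene end to the cyanomethyl-bearing carbon. C3-C8 is triple in the alkyne and double in the product. The double bond between N4 and C7 becomes single, and neither N4 nor C6 has a formal charge in the product. The product is a five-membered ring of N4, C6, C8, C3 and C7, and C7 is now a stereocentre, drawn as one enantiomer.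

Every structure stays as optimised in the gas phase; a solvent model changes the energy alone; barriers are told in electronic energy, at B3LYP-D3(BJ)/def2-SVP; each barrier stands above the separated molecules. This step's barrier is 2.1 kcal/mol in the gas phase and 4.2 kcal/mol in a conductor-like polarizable continuum model of toluene; the shift with the change of medium is +2.1 kcal/mol. With 142 steps of this class counted, the median shift of the barrier is +1.4 kcal/mol; eight of ten lie between +1.0 kcal/mol and +1.7 kcal/mol; this step belongs to those counted and lies above that span. When a further step of the class is taken up, add 1.4 kcal/mol to its barrier in the gas phase to estimate the one in the conductor-like model of toluene, plus or minus 0.4 kcal/mol, the span's greatest distance from the median; that margin is on the change of medium alone. With this step's own numbers the rule reads 2.1 kcal/mol plus 1.4 kcal/mol, or 3.5 kcal/mol; computed in the conductor-like model of toluene, the barrier is 4.2 kcal/mol, so that 0.7 kcal/mol lies between the two, outside the margin; with nothing added the gap would be 2.1 kcal/mol.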